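`C[C@@:3]1(c2ccc(Cl)cc2)[CH:1]=[CH:2][CH2:4][S:5]1(=O)=O`

What sits on and next to the reacting atoms, as drawn? A methyl group and a para-chlorophenyl group stand on C3, two hydrogens on C4, two oxygen atoms on S5, and one hydrogen each on C1 and C2. The step is drawn as `C[C@@:3]1(c2ccc(Cl)cc2)[CH:1]=[CH:2][CH2:4][S:5]1(=O)=O>>C/[C:3](c1ccc(Cl)cc1)=[CH:1]/[CH:2]=[CH2:4].O=[S:5]=O`. As drawn, from left to right, this step is a cheletropic loss of sulfur dioxide from a 3-sulfolene to a diene.

How is the ring of the reactant built? It has five members: S5, C3, C1, C2 and C4, with C4 bonded back to S5. C1 and C2 share the one carbon-carbon double bond of the ring. C3 carries four different substituents, and the drawn structure gives it a defined configuration. C4 is a methylene carbon. S5 holds its two oxygen atoms by double bonds, and its two remaining bonds go to carbon, one to C3 and one to C4.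

Which bonds change? Two bonds break, and both are bonds to sulfur: C3-S5 breaks and C4-S5 breaks. The ring opens, and S5 departs with its two oxygen atoms as `O=S=O`. Within the carbon chain, C3-C1 rises to a double bond, C2-C4 rises to a double bond, and C1-C2 drops to a single bond.

What does the organic product bear at the atoms that have lost sulfur? `[CH2:4]=[CH:2]/[CH:1]=[C:3](/C)c1ccc(Cl)cc1` is an open chain. C3 keeps the methyl group and the para-chlorophenyl group, its stereocentre is gone, and the drawn double bond places the methyl group and C2 on opposite sides. C4 is now a terminal methylene end.

Counted from the reactant at its lowest located minimum: electronic energies, gas phase, geometries from B3LYP-D3(BJ)/def2-SVP throughout.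

29.5 kcal/mol at M06-2X/def2-TZVP, 31.8 kcal/mol at ωB97M-V/def2-TZVP: this step's barrier moves by +2.3 kcal/mol between the two. Among the 477 steps of its class computed alike the median move is +2.1 kcal/mol; between +1.7 kcal/mol and +2.7 kcal/mol lie eight of ten: this step lies inside that span. For a next step of this class computed alike: add the class's median to the barrier at M06-2X/def2-TZVP and allow for 0.6 kcal/mol: so near the sum came to the barrier at ωB97M-V/def2-TZVP in eight of ten or more of these steps. On this step itself 29.5 kcal/mol with the median added gives 31.6 kcal/mol, 0.2 kcal/mol from the 31.8 kcal/mol at ωB97M-V/def2-TZVP: within that allowance.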